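`C[C:4]#[N+:5][N-:8]/[CH:1]=[N:2]/c1ccccc1`

A methyl group sits on C4 and a phenyl group sits on N2, and C1, the carbon next to N2, carries one hydrogen: `C[C:4]#[N+:5][N-:8]/[CH:1]=[N:2]/c1ccccc1>>C[c:4]1[n:5][n:8][cH:1][n:2]1-c1ccccc1`.

As drawn, from left to right, this step is a ring closure of an N-imidoyl nitrile imine to a 4H-1,2,4-triazole.

What is the reactant? It is an open chain. C4 stands at one end of the reacting stretch, joined to N5 by a triple bond, and N2 stands at the other end, joined to C1 by a double bond. N5 carries a positive formal charge and N8 a negative one.

What is the product? It is a neutral molecule with a five-membered ring, and three of the ring atoms are nitrogen.

Which bond is new? C4-N2 forms, and it is the one new bond on the product side. The carbon with the methyl group and the nitrogen with the phenyl group are direct neighbours there.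

Which bonds are gone? Every bond between the labelled atoms of the reactant is still drawn in the product, with a changed order in three places. C4-N5 is drawn triple on the left and double on the right. N8-C1 rises to a double bond. C1-N2 drops to a single bond.

How many molecules stand on each side? One stands on the left of the arrow and one on the right.

Throughout this class one molecule becomes another; the level is B3LYP-D3(BJ)/def2-SVP in the gas phase, for geometries and harmonic frequencies too; both reaction energies are differences between the reactant and the product, each at its lowest located minimum, product side less reactant side; free energies are for ideal gases at 298.15 K, each species at 1 atm. In electronic energy the reaction energy is -49.5 kcal/mol, in free energy -44.9 kcal/mol: this step's correction comes to +4.6 kcal/mol. The correction splits into +1.3 kcal/mol from zero-point energy and thermal enthalpy and +3.3 kcal/mol from the entropy term. Over 14,077 computed steps of every class in which one molecule becomes another (up to 26 non-hydrogen atoms), the corrections have their median at 0.0 kcal/mol; -1.7 kcal/mol to +2.8 kcal/mol holds four in five; for a step whose class is not counted, that gives: the electronic reaction energy as it stands, margin 2.8 kcal/mol. In this class by itself 33 steps are counted: a median correction of +4.6 kcal/mol, with four in five from +4.1 kcal/mol to +6.1 kcal/mol; the step told here stands inside that range. On a further step of the class the estimate of the reaction energy in free energy is its electronic reaction energy plus 4.6 kcal/mol, give or take 1.5 kcal/mol (how far that range reaches from its median); a margin here is on the correction alone, not on the reaction energy's own accuracy. This step by the coarser rule: -49.5 kcal/mol unchanged, against -44.9 kcal/mol from the calculation, a gap of 4.6 kcal/mol, outside that rule's margin of 2.8 kcal/mol. With the class's median, -49.5 kcal/mol plus 4.6 kcal/mol, the estimate for this step, -44.9 kcal/mol, meets the computed value to the tenth; on this step the class's rule is the closer of the two. This step's electronic reaction energy is better taken from ωB97M-V/def2-TZVP, which on the same geometries gives -57.4 kcal/mol.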